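My step is `C=[C:2]([C:8]#N)/[CH:5]=[N:4]/C>>C=[C:2]=[CH:5][N:4](C)[C:8]#N`.

N4-C8 has to form. C2-C8 has to break. That makes one bond formed and one broken. C8 is the carbon of the cyano group, so the cyano group changes partners, from C2 to N4. The methyl group stays on N4. Two more bonds change in the drawing. C2-C5 rises to a double bond. C5-N4 drops to a single bond. The methylene end keeps its double bond to C2, so the product carries two double bonds in a row at C2. At the saddle point, C2, C5, N4 and C8 form a ring of four atoms.

Now I need energies. The saddle point and the minima on both sides were optimised at B3LYP-D3(BJ)/def2-SVP. The level is B3LYP-D3(BJ)/def2-SVP in the gas phase and the energies are given in electronic energy, unless something else is named; a barrier is counted from the minimum at the reactant end of the path. Every other level here is a single point on those structures. I have three of them. By how much does the barrier differ from level to level? And how high is it at each one? What about the reaction energy?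

I take the shifts first. I keep the basis set I started with and look at the dispersion term alone. At B3LYP-D3(BJ)/def2-SVP, in electronic energy, the D3(BJ) dispersion term moves the barrier, counted from the minimum at the reactant end of the path, by 0.4 kcal/mol, which counts as about the same. Two levels remain, each with a new functional and a new basis set. For the first of them, set against B3LYP-D3(BJ)/def2-SVP, M06-2X/def2-TZVP//B3LYP-D3(BJ)/def2-SVP raises the barrier, counted from the minimum at the reactant end of the path, by 5.4 kcal/mol, both in electronic energy in the gas phase. For the second, set against B3LYP-D3(BJ)/def2-SVP, ωB97M-V/def2-TZVP//B3LYP-D3(BJ)/def2-SVP raises the barrier, counted from the minimum at the reactant end of the path, by 5.7 kcal/mol, both in electronic energy in the gas phase.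

Those are differences. Now the barriers themselves, in the same order. I start from a 69.3 kcal/mol barrier in electronic energy above the minimum at the reactant end of the path at B3LYP-D3(BJ)/def2-SVP in the gas phase. With the dispersion term taken away, I write down a 69.7 kcal/mol barrier in electronic energy above the minimum at the reactant end of the path at B3LYP/def2-SVP//B3LYP-D3(BJ)/def2-SVP in the gas phase. The next entry in my notes is a 74.8 kcal/mol barrier in electronic energy above the minimum at the reactant end of the path at M06-2X/def2-TZVP//B3LYP-D3(BJ)/def2-SVP in the gas phase. I close the list with a 75.1 kcal/mol barrier in electronic energy above the minimum at the reactant end of the path at ωB97M-V/def2-TZVP//B3LYP-D3(BJ)/def2-SVP in the gas phase.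

One question is left: how far apart are the two ends of the path? I go through the levels once more. The optimised structures give a 24.5 kcal/mol reaction energy in electronic energy between the minima at the two ends of the path at B3LYP-D3(BJ)/def2-SVP in the gas phase. Next I note a 24.4 kcal/mol reaction energy in electronic energy between the minima at the two ends of the path at B3LYP/def2-SVP//B3LYP-D3(BJ)/def2-SVP in the gas phase. The third entry is a 23.9 kcal/mol reaction energy in electronic energy between the minima at the two ends of the path at M06-2X/def2-TZVP//B3LYP-D3(BJ)/def2-SVP in the gas phase. The calculation ends my list with a 25.8 kcal/mol reaction energy in electronic energy between the minima at the two ends of the path at ωB97M-V/def2-TZVP//B3LYP-D3(BJ)/def2-SVP in the gas phase.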